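This is one cycloaddition in four variants, and the drawings settle a good deal before any energy enters. Take the cyclopropyl member, drawn as `C1CC1[N+:8](=[CH2:6])[O-:7].O=C1OC[CH:4]=[CH:1]1>>O=C1OC[C@H:4]2[CH2:6][N:8](C3CC3)[O:7][C@@H:1]12`. The dipole has a positively charged nitrogen, N8, as its middle atom, with a methylene end, C6, on one side and a negatively charged oxygen, O7, on the other. The alkene `O=C1OC[CH:4]=[CH:1]1` is a five-membered ring. Its carbon C1 is bonded to the carbonyl carbon of that ring, and its carbon C4 is bonded to the ring methylene that leads on to the ring oxygen. Each of C1 and C4 carries one hydrogen, and C6 carries two.

The alkene is the same molecule in all four members, and so the same groups stand next to C1 and C4 throughout. Two bonds form, C6-C4 and O7-C1, and the reacting atoms make up a ring of five atoms at the transition state. As drawn, C6-N8 drops to a single bond, and C4-C1 drops to a single bond. The drawn product of the cyclopropyl member is the fused bicycle `O=C1OC[C@H:4]2[CH2:6][N:8](C3CC3)[O:7][C@@H:1]12`, in which the new ring shares C1 and C4 with the old one.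

What differs is the group on N8. That group stands one bond away from C6 and one bond away from O7, and it stands on neither atom that receives a new bond from the alkene. The four dipoles fall into two pairs as drawn. In `[CH2:6]=[N+:8]([O-:7])C1CC1` and `[CH2:6]=[N+:8]([O-:7])c1ccccc1`, a ring carbon is bonded to N8: the ring has three members in the cyclopropyl case and six in the phenyl case. In `[CH2:6]=[N+:8]([O-:7])CC(=O)OC` and `C=CC[N+:8](=[CH2:6])[O-:7]`, a methylene carbon is bonded to N8, and that methylene bears an ester group in the (methoxycarbonyl)methyl case and a carbon-carbon double bond in the allyl case. A second grouping cuts across the first. The ring carbon on N8 in the phenyl member is itself part of a double bond as drawn, the methylene of the other open-chain pair keeps N8 apart from any double bond, and the cyclopropyl group holds no double bond at all.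

The structures leave several matters open. How high is the barrier in each member? Does the reaction energy change from member to member along with it? Where do the saddle points lie, and how far has each new bond come there?

The barriers come next, and the convention needs stating once: energies are given in electronic energy at ωB97M-V/def2-TZVP//B3LYP-D3(BJ)/def2-SVP in the gas phase and a barrier is counted from the separated molecules, unless something else is named. Within the pair that has a ring carbon on N8, the calculation finds that the barrier in electronic energy above the separated molecules at ωB97M-V/def2-TZVP//B3LYP-D3(BJ)/def2-SVP in the gas phase for the phenyl member, 8.7 kcal/mol, is lower than that for the cyclopropyl member, 12.7 kcal/mol. Within the pair that has a methylene on N8, the computed result is that the barrier in electronic energy above the separated molecules at ωB97M-V/def2-TZVP//B3LYP-D3(BJ)/def2-SVP in the gas phase for the (methoxycarbonyl)methyl member, 11.5 kcal/mol, and that for the allyl member, 12.1 kcal/mol, are about the same. Between them the four members span a range of 4.0 kcal/mol between the lowest and the highest value of the barrier in electronic energy above the separated molecules at ωB97M-V/def2-TZVP//B3LYP-D3(BJ)/def2-SVP in the gas phase in the series.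

The reaction energy is the first quantity to set beside these barriers. It compares the two sides of the whole reaction and carries no information from the saddle point. For the four ring closures, in rising order of the reaction energy in electronic energy between the separate, relaxed molecules of the two sides at ωB97M-V/def2-TZVP//B3LYP-D3(BJ)/def2-SVP in the gas phase: the phenyl member, -33.6 kcal/mol; the allyl member, -30.9 kcal/mol, and the (methoxycarbonyl)methyl member, -30.6 kcal/mol, and the cyclopropyl member, -30.3 kcal/mol, about the same.

The geometry of the saddle point is a separate question, and the forming bond to oxygen offers a direct comparison. In the optimised structures, in rising order of the length of O7-C1 at the transition state: the allyl member, 2.20 Å, and the (methoxycarbonyl)methyl member, 2.21 Å, and the phenyl member, 2.22 Å, about the same; the cyclopropyl member, 2.26 Å.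

Distances can be joined by bond orders, which describe the progress of each new bond along the path. Bond orders are Wiberg bond orders in the IAO basis and charges are IAO charges, at B3LYP-D3(BJ)/def2-SVP. Where do the saddle points stand on the way from the separated molecules to the bicycle? On this point the calculation is brief: the transition state is early in all four members.

Which of the two new bonds has come further? The cyclopropyl member gives a definite answer: at the transition state of the cyclopropyl member, C6-C4 is further along than O7-C1. In figures, C6-C4 has covered 50% of the way to its product bond order at the transition state of the cyclopropyl member, and O7-C1 has covered 28% of the way to its product bond order. The other members have their own values for the same two bonds. Next, C6-C4 has covered 44% of the way to its product bond order at the transition state of the phenyl member, and O7-C1 has covered 28% of the way to its product bond order. Within the pair bearing a methylene on N8, C6-C4 has covered 48% of the way to its product bond order at the transition state of the (methoxycarbonyl)methyl member, and O7-C1 has covered 31% of the way to its product bond order. The computed values for the remaining dipole are that C6-C4 has covered 49% of the way to its product bond order at the transition state of the allyl member, and O7-C1 has covered 31% of the way to its product bond order.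

One further quantity can be read member by member, the charge on the alkene carbon that receives the oxygen. The optimised structures of the pair with a ring carbon on N8 have C1 with a charge of -0.19 e at the transition state of the cyclopropyl member and C1 with a charge of -0.17 e at the transition state of the phenyl member. The pair with a methylene on N8 has C1 with a charge of -0.17 e at the transition state of the (methoxycarbonyl)methyl member and C1 with a charge of -0.17 e at the transition state of the allyl member.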